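`[CH2:9]=[S+:4][O-:6].O=C/[CH:3]=[CH:5]/c1ccco1>>O=C[C@H:3]1[O:6][S:4][CH2:9][C@@H:5]1c1ccco1`

`[CH2:9]=[S+:4][O-:6].CC/[CH:5]=[CH:3]/C=O>>CC[C@H:5]1[CH2:9][S:4][O:6][C@@H:3]1C=O`

Each of the two reactions drawn here, read from left to right, is a 1,3-dipolar cycloaddition of a sulfine (a thiocarbonyl oxide) to an alkene.

A single group separates the two structures: the 2-furyl member carries a furan ring on C5, joined through the ring carbon next to the ring oxygen, and the ethyl member carries a two-carbon chain on that atom. Everything else in the drawings is common to both. The dipole is the same molecule in each, a sulfine in which a methylene carbon, C9, is double-bonded to a positively charged sulfur, S4, that also bears a negatively charged oxygen, O6. The alkene partner has its carbon-carbon double bond between C3 and C5, and C3 bears a formyl group. Two bonds form in each reaction: C9-C5 joins the methylene end of the dipole to the alkene, and O6-C3 joins its oxygen end. C9-S4 drops to a single bond, as does C5-C3, and no pair of atoms comes apart. The varied group thus stands directly on a reacting atom, the one that receives the new bond from C9. Each product is a saturated five-membered ring running through O6, S4, C9, C5 and C3, with uncharged sulfur and oxygen, the formyl group on C3 and the varied group on C5.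

No lower barrier is named where the two lie within 1.0 kcal/mol; for either member a barrier is the height above the separated molecules; the numbers compared are electronic energies in the gas phase; the geometries come from B3LYP-D3(BJ)/def2-SVP for both levels.

The 2-furyl member's barrier stands at 17.9 kcal/mol and the ethyl member's at 14.5 kcal/mol at B3LYP/def2-SVP; the gap is 3.4 kcal/mol, and the lower barrier is the ethyl member's.

At B3LYP-D3(BJ)/def2-SVP the calculation gives 8.8 kcal/mol for the 2-furyl member and 6.6 kcal/mol for the ethyl member; between the two lies a gap of 2.2 kcal/mol, the ethyl member being the lower.

With the change of level the 2-furyl member's barrier moves by -9.1 kcal/mol and the ethyl member's by -7.9 kcal/mol; the ethyl member's barrier less the 2-furyl member's makes a gap of -3.4 kcal/mol before the change and of -2.2 kcal/mol after, a move of 1.2 kcal/mol.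

Among 436 counted pairs that 356 reactions of the class form, 10.2 kcal/mol is the median size of a barrier's move and 0.6 kcal/mol that of a gap's; eight of ten gaps move by 1.1 kcal/mol or less; counted over the 280 pairs whose gap is called at B3LYP/def2-SVP: the same order at B3LYP-D3(BJ)/def2-SVP in 250, the other order in none, too close to call in 30; this pair is one of those counted.

When a further pair of the class is taken up, the gap at B3LYP/def2-SVP carries over to B3LYP-D3(BJ)/def2-SVP as it is, within 1.1 kcal/mol in eight cases of ten; a single barrier is another matter: its median move, 10.2 kcal/mol, is at least twice the gap's, 0.6 kcal/mol; none of these numbers says how accurate either level is.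

This pair's gap moves by 1.2 kcal/mol, beyond the allowance of 1.1 kcal/mol; the order of the two holds, with the ethyl member the lower at B3LYP/def2-SVP as at B3LYP-D3(BJ)/def2-SVP.

How often such an estimate holds was counted on some computed cases of the class; for further cases it may hold less often.

A basis as small as def2-SVP describes oxidised sulfur poorly. With the geometries unchanged, a better level, ωB97M-V/def2-TZVP, gives barriers of 19.8 kcal/mol for the 2-furyl member and 18.7 kcal/mol for the ethyl member.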